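`N#CC[N:2]=[N+:3]=[N-:5].O=C(C(F)(F)F)[CH:1]=[CH2:9]`

I start with the bonds. N2-C9 forms. N5-C1 forms. Those are the two new bonds, and nothing in the drawing breaks outright.

Now the molecules. The azide is `N#CC[N:2]=[N+:3]=[N-:5]`. N2 carries the cyanomethyl group, N3 sits in the middle, N5 is the free end. The alkene is `O=C(C(F)(F)F)[CH:1]=[CH2:9]`. C1 bears the trifluoroacetyl group, C9 is the methylene end. I pair the atoms: N2 goes to C9, N5 goes to C1. The product is `N#CC[N:2]1[N:3]=[N:5][C@H:1](C(=O)C(F)(F)F)[CH2:9]1`.

What else changes in the drawing? C9-C1 drops to a single bond, and so does N2-N3. The rest of the nitrogen chain I leave as drawn in the product.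

At the saddle point the reacting atoms form a ring of five atoms, and the trifluoroacetyl carbonyl is s-cis to the reacting C9-C1 double bond. I commit to that picture and move on.

The saddle point and the minima on both sides were optimised at B3LYP-D3(BJ)/def2-SVP in the gas phase. The other levels are single points on those geometries. I need a convention for the energies: what follows is electronic energy at B3LYP-D3(BJ)/def2-SVP in the gas phase wherever nothing else is named, with each barrier counted from the separated molecules.

My questions are these. What does going to each of the other levels do to the barrier? Which way, and by how much? How high is the barrier at each level?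

Now the shifts. For this saddle point, in electronic energy in the gas phase, the change from B3LYP-D3(BJ)/def2-SVP to M06-2X/6-31G(d)//B3LYP-D3(BJ)/def2-SVP raises the barrier, counted from the separated molecules, by 3.2 kcal/mol. Next level: in electronic energy in the gas phase, the change from B3LYP-D3(BJ)/def2-SVP to PBE0-D3(BJ)/def2-TZVP//B3LYP-D3(BJ)/def2-SVP raises the barrier, counted from the separated molecules, by 3.0 kcal/mol.

Now the barriers themselves, same order of levels. As computed, on the geometries optimised at B3LYP-D3(BJ)/def2-SVP, the saddle point's and those of the minima on both sides, the barrier in electronic energy above the separated molecules in the gas phase comes to 8.1 kcal/mol at B3LYP-D3(BJ)/def2-SVP, 11.3 kcal/mol at M06-2X/6-31G(d) and 11.1 kcal/mol at PBE0-D3(BJ)/def2-TZVP.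

The reaction energies get their own turn. How does the product side stand against the separate molecules? At the geometry's own level I find a -27.0 kcal/mol reaction energy in electronic energy between the separate, relaxed molecules of the two sides at B3LYP-D3(BJ)/def2-SVP in the gas phase. The next single point yields a -34.0 kcal/mol reaction energy in electronic energy between the separate, relaxed molecules of the two sides at M06-2X/6-31G(d)//B3LYP-D3(BJ)/def2-SVP in the gas phase. The remaining one comes out as a -29.3 kcal/mol reaction energy in electronic energy between the separate, relaxed molecules of the two sides at PBE0-D3(BJ)/def2-TZVP//B3LYP-D3(BJ)/def2-SVP in the gas phase.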